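Everything in this case can be read first from the substituents on the reacting atoms. In the nitrile oxide `Fc1ccc([C:9]#[N+:1][O-:2])cc1`, C9 carries a para-fluorophenyl ring and is triply bonded to N1, and N1 is bonded in turn to O2. As drawn, N1 bears a formal positive charge and O2 a formal negative one. In the alkyne `CCO[C:8]#[CH:3]`, the triple bond C3-C8 has two different ends: C8 bears the ethoxy group through its oxygen, and C3 bears a hydrogen. The two termini of the nitrile oxide are C9 and O2, and each must find one of the two alkyne carbons. Two pairings are open, and each closes a ring of five atoms.

The path named substituted carbon at oxygen runs `Fc1ccc([C:9]#[N+:1][O-:2])cc1.CCO[C:8]#[CH:3]>>CCO[c:8]1[o:2][n:1][c:9](-c2ccc(F)cc2)[cH:3]1`. Its new bonds are C9-C3 and O2-C8, and the ethoxy-bearing C8 ends up bonded to O2 in the ring. The path named substituted carbon at carbon runs `Fc1ccc([C:9]#[N+:1][O-:2])cc1.CCO[C:8]#[CH:3]>>CCO[c:8]1[c:9](-c2ccc(F)cc2)[n:1][o:2][cH:3]1`. Its new bonds are C9-C8 and O2-C3, and the ethoxy-bearing C8 ends up next to the aryl-bearing C9. In each product O2 stays bonded to N1 and N1 to C9. Neither pairing touches the para-fluorophenyl ring or the ethyl chain as drawn. The fork lies solely in which alkyne carbon meets C9 and which meets O2.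

From these structures the forecaster reasoned that the ethoxy oxygen would donate its lone pair into the triple bond. It reasoned that C3 would become the nucleophilic end and that C8 would be electron poor. The forecaster argued that C9 should be the electrophilic end of the other molecule and O2 its nucleophilic end. C3 should then meet C9, and O2 should meet C8. The forecaster argued that bonding C9 to C8 would bring the aryl and ethoxy groups towards each other, whereas the aryl group would face a hydrogen on the other path. The forecaster expected that the substituted carbon at oxygen path would have the lower barrier. The forecaster judged that the gap between the two barriers would be clear rather than marginal.

The level is ωB97M-V/def2-TZVP//B3LYP-D3(BJ)/def2-SVP in the gas phase, the energies are given in electronic energy and a barrier is counted from the separated molecules, unless something else is named. On the ordering of the two paths, the blind forecast that the substituted carbon at oxygen path would have the lower barrier holds: the barrier in electronic energy above the separated molecules at ωB97M-V/def2-TZVP//B3LYP-D3(BJ)/def2-SVP in the gas phase on the substituted carbon at oxygen path, 13.1 kcal/mol, is lower than that on the substituted carbon at carbon path, 15.9 kcal/mol. The blind forecast of 4.0 kcal/mol for the gap by which the substituted carbon at oxygen path would lie below the other, both barriers taken in electronic energy above the separated molecules at ωB97M-V/def2-TZVP//B3LYP-D3(BJ)/def2-SVP in the gas phase, came out 1.2 kcal/mol too large, which counts as a hit.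

In the calculation, the barrier in electronic energy above the separated molecules at ωB97M-V/def2-TZVP//B3LYP-D3(BJ)/def2-SVP in the gas phase of the substituted carbon at oxygen path lies 2.8 kcal/mol below that of the substituted carbon at carbon path, and the substituted carbon at oxygen path is favoured over the substituted carbon at carbon path, of the paths computed. Alongside these figures, the barrier in electronic energy above the separated molecules at B3LYP-D3(BJ)/def2-SVP in the gas phase on the substituted carbon at carbon path, 11.4 kcal/mol, is higher than that on the substituted carbon at oxygen path, 7.5 kcal/mol. For the two ring products, the reaction energy in electronic energy between the separate, relaxed molecules of the two sides at ωB97M-V/def2-TZVP//B3LYP-D3(BJ)/def2-SVP in the gas phase on the substituted carbon at oxygen path, -94.6 kcal/mol, is lower than that on the substituted carbon at carbon path, -87.5 kcal/mol.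

The saddle points themselves come next. On each path the reacting atoms form a ring of five atoms, and the question is how the two structures differ in their distances and their charges. Charges are IAO charges and bond orders are Wiberg bond orders in the IAO basis, at B3LYP-D3(BJ)/def2-SVP. The transition state is early in both paths. One saddle point shows 2.16 Å for C9-C3 and 2.72 Å for O2-C8 at the transition state of the substituted carbon at oxygen path, and the other shows 2.23 Å for C9-C8 and 2.33 Å for O2-C3 at the transition state of the substituted carbon at carbon path.

Now the atoms of the former triple bond. On the substituted carbon at oxygen path, the optimised structure has a charge of -0.34 e on C3 at the transition state of the substituted carbon at oxygen path and a charge of 0.19 e on C8. On the substituted carbon at carbon path, the same two atoms show a charge of -0.28 e on C3 at the transition state of the substituted carbon at carbon path and a charge of 0.11 e on C8. At the aryl-bearing terminus, the calculation has a charge of 0.05 e on C9 at the transition state of the substituted carbon at oxygen path and a charge of 0.03 e on C9 at the transition state of the substituted carbon at carbon path. At the oxygen terminus, the charge on O2 at the transition state of the substituted carbon at carbon path, -0.29 e, is more positive than that at the transition state of the substituted carbon at oxygen path, -0.38 e.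

Does the charge on O2 at the transition state go along with the barrier in this pair?

In this pair the lower barrier in electronic energy above the separated molecules at ωB97M-V/def2-TZVP//B3LYP-D3(BJ)/def2-SVP in the gas phase goes with the more negative charge on O2 at the transition state.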